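`C/[CH:4]=[N+:9](/C)[O-:6].O=C1OC[CH:1]=[CH:2]1>>C[C@H:4]1[N:9](C)[O:6][C@@H:1]2COC(=O)[C@H:2]12`

`C/[N+:9]([O-:6])=[CH:4]/C1CC1.O=C1OC[CH:1]=[CH:2]1>>C[N:9]1[O:6][C@@H:1]2COC(=O)[C@@H:2]2[C@H:4]1C1CC1`

Each of the two reactions drawn here, read from left to right, is a 1,3-dipolar cycloaddition of a nitrone to an alkene.

The single change between the two structures is the group on C4: a methyl group in the methyl member, a cyclopropyl group in the cyclopropyl member. That group sits directly on an atom that gains a bond, and it takes part in no bond change itself. The nitrone in each reaction has the chain C4, N9, O6: C4 carries one hydrogen and the varied group and is double-bonded to N9, N9 bears the formal positive charge and a methyl group of its own, and O6 bears the formal negative charge. The alkene partner is the same molecule in both members, a five-membered unsaturated lactone whose ring double bond joins C1 and C2; C2 is attached to the carbonyl carbon, and C1 to the ring methylene next to the ring oxygen. Two bonds form, C4-C2 and O6-C1. C4-N9 drops to a single bond, and C2-C1 drops to a single bond; no bond breaks outright. Each product is a neutral bicycle: a new five-membered ring of C4, N9, O6, C1 and C2, an isoxazolidine, shares C2-C1 with the lactone ring, and C4 keeps its methyl group or cyclopropyl group.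

Which barrier is the lower is said only for gaps over 1.0 kcal/mol; for either member a barrier is the height above the separated molecules; all barriers here are electronic energies in the gas phase; no structure is optimised anew for either level: the geometries are those of B3LYP-D3(BJ)/def2-SVP. The members are compared by their endo transition states, and the exo ones are left out.

The barriers at B3LYP-D3(BJ)/def2-SVP are 4.9 kcal/mol for the methyl member and 3.9 kcal/mol for the cyclopropyl member: 1.0 kcal/mol apart, and so too close to call.

For the methyl member the barrier at ωB97M-V/def2-TZVP is 10.6 kcal/mol, for the cyclopropyl member it is 8.9 kcal/mol; the gap is 1.7 kcal/mol, and the lower barrier is the cyclopropyl member's.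

Between B3LYP-D3(BJ)/def2-SVP and ωB97M-V/def2-TZVP the two barriers move by +5.7 kcal/mol (the methyl member) and +5.0 kcal/mol (the cyclopropyl member): the gap (the cyclopropyl member's barrier less the methyl member's) goes from -1.0 kcal/mol to -1.7 kcal/mol and so moves by 0.7 kcal/mol.

With 203 pairs of 275 reactions of this class counted, a gap moves by 0.6 kcal/mol in the median where a barrier moves by 5.3 kcal/mol (sizes alone), and by 1.1 kcal/mol or less in eight pairs of ten; where the gap is called at B3LYP-D3(BJ)/def2-SVP, in 133 pairs, the order holds at ωB97M-V/def2-TZVP in 106, turns in none and is too close to call in 27; this pair is one of those counted.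

Should a further pair of this class come up, the gap at ωB97M-V/def2-TZVP is estimated as the gap at B3LYP-D3(BJ)/def2-SVP, plus or minus 1.1 kcal/mol in eight cases of ten; a single barrier is another matter: its median move, 5.3 kcal/mol, is at least twice the gap's, 0.6 kcal/mol; how true either level is lies outside these numbers.

Here the gap moves by 0.7 kcal/mol, which is within the allowance of 1.1 kcal/mol; and an order that cannot be called at B3LYP-D3(BJ)/def2-SVP is called at ωB97M-V/def2-TZVP: the lower barrier is the cyclopropyl member's.

How often such an estimate holds was counted on some computed cases of the class; for further cases it may hold less often.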